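`N[C:5](O)=[O:8].C[C:6](C)=[CH2:3]`

Two new bonds have to be made in this step: C3-C5 forms between the methylene end of `[CH2:3]=[C:6](C)C` and the carbonyl carbon of `N[C:5](=[O:8])O`, and C6-O8 forms between the alkene carbon that bears the two methyl groups and the carbonyl oxygen. The bond C6-C3 drops to a single bond, and C5-O8 drops to a single bond as well. The product `C[C:6]1(C)[CH2:3][C@@:5](N)(O)[O:8]1` is a ring of three carbon atoms and one oxygen atom, in which C5 keeps its amino and hydroxyl groups and C6 keeps its two methyl groups. The labelled equation is `N[C:5](O)=[O:8].C[C:6](C)=[CH2:3]>>C[C:6]1(C)[O:8][C@:5](N)(O)[CH2:3]1`.

At the saddle point the reacting atoms C3, C5, O8 and C6 form a ring of four atoms. The saddle point and the minima on both sides of it were optimised at B3LYP-D3(BJ)/def2-SVP in the gas phase; every other level enters as a single point on those structures.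

Two questions are then open. How high is the barrier at the level of the geometries? What do the other levels give for this saddle point? An energy needs a convention, and here barriers are counted from the separated molecules; unless something else is named they are given in electronic energy, in the gas phase, at B3LYP-D3(BJ)/def2-SVP.

For the level of the geometries, the result is a 57.0 kcal/mol barrier in electronic energy above the separated molecules at B3LYP-D3(BJ)/def2-SVP in the gas phase. Taking away the dispersion correction while keeping the basis set leaves a 63.1 kcal/mol barrier in electronic energy above the separated molecules at B3LYP/def2-SVP//B3LYP-D3(BJ)/def2-SVP in the gas phase. The contribution of that correction is stated separately: at B3LYP-D3(BJ)/def2-SVP, in electronic energy, the D3(BJ) dispersion term lowers the barrier, counted from the separated molecules, by 6.2 kcal/mol. The remaining level differs in both its density functional and its basis set, and the single points there yield a 58.0 kcal/mol barrier in electronic energy above the separated molecules at ωB97M-V/def2-TZVP//B3LYP-D3(BJ)/def2-SVP in the gas phase.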